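Question: which bonds change in `CC[C:3](C)=[N+:8]=[N-:4].C1COC([C:6]#[CH:5])O1>>CC[C@:3]1(C)[N:8]=[N:4][CH:5]=[C:6]1C1OCCO1`, and what barrier does the calculation give for the step?

The diazo carbon C3 carries an ethyl group and a methyl group and is doubly bonded to N8, which bears the formal positive charge; N8 is joined to the terminal N4, which bears the formal negative charge. In the alkyne, C6 is triply bonded to C5; C5 carries a hydrogen, and C6 carries a five-membered dioxolane ring through the ring carbon that stands between its two oxygens. The step drawn here, read from left to right, is a 1,3-dipolar cycloaddition of a diazo compound to an alkyne.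

Two bonds form: C3-C6, between the diazo carbon and the substituted alkyne carbon, and N4-C5, between the terminal nitrogen and the alkyne carbon that bears hydrogen. C3-N8 drops to a single bond, and C6-C5 drops to a double bond. The new ring of `CC[C@:3]1(C)[N:8]=[N:4][CH:5]=[C:6]1C1OCCO1` holds C3, N8, N4, C5 and C6 and carries no formal charge; C3 is now a stereocentre bearing ethyl, methyl, N8 and C6.

Both barriers are electronic energies in the gas phase, counted from the complex of the two partners, on geometries from B3LYP-D3(BJ)/def2-SVP. Between M06-2X/def2-TZVP and ωB97M-V/def2-TZVP this step's barrier moves by -1.2 kcal/mol: from 16.3 kcal/mol to 15.1 kcal/mol. In its class the 54 steps computed alike have a median move of -1.5 kcal/mol; the middle eight tenths reach from -2.1 kcal/mol to -1.1 kcal/mol: this step lies inside that span. Take what M06-2X/def2-TZVP gives for the barrier of a next step computed alike, add the class's median, and the result estimates the ωB97M-V/def2-TZVP barrier within an allowance of 0.6 kcal/mol: no fewer than eight of ten counted steps lay within the allowance. With nothing added this step's barriers at M06-2X/def2-TZVP and at ωB97M-V/def2-TZVP lie 1.2 kcal/mol apart; counting the median in, the sum is 14.8 kcal/mol, the distance 0.3 kcal/mol: within the allowance. This step is not among the 54 steps counted.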